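`FC(F)c1ccc[n:7][c:1]1[N:2]=[N+:8]=[N-:9]`

The bond we have to make is N7-N9, and the step as drawn is `FC(F)c1ccc[n:7][c:1]1[N:2]=[N+:8]=[N-:9]>>FC(F)c1ccc[n:7]2[n:9][n:8][n:2][c:1]12`. The step drawn here, read from left to right, is an azide-tetrazole ring closure.

Let us read the left side slowly. We have a six-membered ring with one nitrogen in it, and that nitrogen is N7. C1 is its neighbour in the ring and carries the azide chain, which runs through N2 and N8 out to N9. The ring carbon on the other side of C1 carries the difluoromethyl group. As drawn, N8 has a formal positive charge and N9 a formal negative charge.

Now the right side. A five-membered ring stands fused to the six-membered one, and it holds four nitrogens and one carbon. Its atoms are C1, N2, N8, N9 and N7, with C1 and N7 shared between the two rings. The right side is drawn with no formal charges, and both sides hold the same atoms, so nothing enters and nothing leaves.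

The drawing has N7-N9 as the one bond that forms, and no bond breaks. Two other bonds stay in place and shift in order. When we speak of order, the bond orders are of Wiberg's kind, in the IAO basis. In the calculation the order of C1-N2 goes up and the order of N8-N9 goes down.

So we have some questions for the board. How does the gap between N7 and N9 look along the way? Where on the path does the transition state lie, and how high is it? And where does the far end of the path stand against the start?

We need a common footing for the heights: energies are given in electronic energy at B3LYP-D3(BJ)/def2-SVP in the gas phase, unless something else is named, and a barrier is counted from the minimum at the reactant end of the path.

Our eye goes to the gap between N7 and N9, and to the energy at the same place. 3% into the stretch of the path in which the bonds change, the electronic energy at B3LYP-D3(BJ)/def2-SVP in the gas phase stands at 14.1 kcal/mol above the minimum at the reactant end of the path; N7-N9 is 2.44 Å long (bond order 0.10).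

Now to the top of the climb. What shape does the path have as a whole? The path runs in one stage. And the highest point? The transition state lies at 48% of the stretch of the path in which the bonds change. Its height comes out as a 20.3 kcal/mol barrier in electronic energy above the minimum at the reactant end of the path at B3LYP-D3(BJ)/def2-SVP in the gas phase, and beside it stands a 19.9 kcal/mol barrier in electronic energy above the minimum at the reactant end of the path at ωB97M-V/def2-TZVP//B3LYP-D3(BJ)/def2-SVP in the gas phase.

How far have the bond changes come at that saddle point? Judged by how far the bond changes have come, the transition state is early. What about the new bond taken alone? N7-N9 reaches half of its change at 60% of the stretch of the path in which the bonds change.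

Let us go back to the gap between N7 and N9 once more and read the atoms and the energy together. 50% into the stretch of the path in which the bonds change, the electronic energy at B3LYP-D3(BJ)/def2-SVP in the gas phase stands at 20.3 kcal/mol above the minimum at the reactant end of the path; N7-N9 is 1.96 Å long (bond order 0.47). At 50% of that stretch the path is not yet at its end: the energy there lies 18.5 kcal/mol above the minimum at the product end of the path. The step as a whole carries a 1.8 kcal/mol reaction energy in electronic energy between the minima at the two ends of the path at B3LYP-D3(BJ)/def2-SVP in the gas phase. On the same geometries the more reliable ωB97M-V/def2-TZVP gives this step a reaction energy of -3.8 kcal/mol. In electronic energy the step is therefore downhill, not uphill.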